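How high is the barrier of this step, when one saddle point can be quoted as so many different numbers?

Look at the drawing first: `COC(C[S:6][O:3][CH2:5][C:8]#[CH:1])OC>>COC(C[S@:6]([CH:1]=[C:8]=[CH2:5])=[O:3])OC`. On the left, S6 bears a methylene group that leads to a carbon with two methoxy groups. The other neighbour of S6 is O3, and O3 is bonded to C5, a methylene carbon. C5 stands next to C8, and C8 is joined by a triple bond to C1, the end of the chain, which carries one hydrogen. On the right, C1 is bonded to S6, the atoms C1, C8 and C5 form an allene, and O3 is bonded to S6 alone. So the new bond C1-S6 forms and C5-O3 breaks, while C8-C5 and O3-S6 gain double-bond character and C1-C8 drops from a triple to a double bond. At the transition state the reacting atoms form a ring of five atoms.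

The step drawn here, read from left to right, is a [2,3]-sigmatropic rearrangement of a propargylic sulfenate to an allenyl sulfoxide.

From the structures one would expect the sulfur-oxygen bond to tighten into a much stronger sulfinyl bond, and the forecaster reasoned that this would be the main driving force. The forecaster judged that the change from alkyne to allene should take back part of that gain. It concluded that the step should release energy on balance. Bending the linear alkyne should cost energy on the way up, and the new bond at a carbon of the triple bond should be a bit less favourable. The forecaster thought that the sulfur lone pair and the polarized carbon-oxygen bond would still keep the shift easy.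

Now for numbers. What follows is electronic energy at ωB97M-V/def2-TZVP on geometries from B3LYP-D3(BJ)/def2-SVP in the gas phase wherever nothing else is named, with each barrier counted from the reactant at its lowest located minimum. The calculation finds a barrier of 23.3 kcal/mol in electronic energy above the reactant at its lowest located minimum at ωB97M-V/def2-TZVP//B3LYP-D3(BJ)/def2-SVP in the gas phase. The blind forecast of 20.0 kcal/mol for the barrier in electronic energy above the reactant at its lowest located minimum at ωB97M-V/def2-TZVP//B3LYP-D3(BJ)/def2-SVP in the gas phase lies 3.3 kcal/mol under the calculated value.

That figure is only the starting point. Zero-point energy is the vibrational energy that a molecule retains even in its lowest vibrational state. Counting it, the step has a barrier of 21.8 kcal/mol in electronic energy with zero-point energy above the reactant at its lowest located minimum at ωB97M-V/def2-TZVP//B3LYP-D3(BJ)/def2-SVP in the gas phase. Next in line stands a barrier of 21.6 kcal/mol in enthalpy above the reactant at its lowest located minimum at ωB97M-V/def2-TZVP//B3LYP-D3(BJ)/def2-SVP in the gas phase. Free energy brings a barrier of 22.4 kcal/mol in free energy (harmonic, 1 atm) above the reactant at its lowest located minimum at ωB97M-V/def2-TZVP//B3LYP-D3(BJ)/def2-SVP in the gas phase. Treating the low modes after Grimme gives a barrier of 22.2 kcal/mol in free energy (low modes after Grimme, 1 atm) above the reactant at its lowest located minimum at ωB97M-V/def2-TZVP//B3LYP-D3(BJ)/def2-SVP in the gas phase. Changing the standard state leaves us with a barrier of 22.4 kcal/mol in free energy (harmonic, 1 M) above the reactant at its lowest located minimum at ωB97M-V/def2-TZVP//B3LYP-D3(BJ)/def2-SVP in the gas phase, and with a barrier of 22.2 kcal/mol in free energy (low modes after Grimme, 1 M) above the reactant at its lowest located minimum at ωB97M-V/def2-TZVP//B3LYP-D3(BJ)/def2-SVP in the gas phase.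

Now keep the geometries and change the method. With the saddle point and the minima on both sides kept as optimised at B3LYP-D3(BJ)/def2-SVP, the barrier in electronic energy above the reactant at its lowest located minimum in the gas phase comes to 22.1 kcal/mol at B3LYP-D3(BJ)/def2-SVP, 17.3 kcal/mol at B3LYP-D3(BJ)/def2-TZVP, 25.0 kcal/mol at M06-2X/def2-TZVP and 23.3 kcal/mol at ωB97M-V/def2-TZVP. Set against the geometry's own level, in electronic energy in the gas phase, the change from B3LYP-D3(BJ)/def2-SVP to B3LYP-D3(BJ)/def2-TZVP//B3LYP-D3(BJ)/def2-SVP lowers the barrier, counted from the reactant at its lowest located minimum, by 4.8 kcal/mol. The other functional goes the opposite way: in electronic energy in the gas phase, the change from B3LYP-D3(BJ)/def2-SVP to M06-2X/def2-TZVP//B3LYP-D3(BJ)/def2-SVP raises the barrier, counted from the reactant at its lowest located minimum, by 2.9 kcal/mol.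

Solvent comes last. For acetonitrile, going from the gas phase to a conductor-like polarizable continuum model of acetonitrile at B3LYP-D3(BJ)/def2-SVP, in electronic energy, moves the barrier, counted from the reactant at its lowest located minimum, by 0.0 kcal/mol, which counts as about the same, and going from the gas phase to the SMD (solvation model based on density) continuum model of acetonitrile at B3LYP-D3(BJ)/def2-SVP, in electronic energy, moves the barrier, counted from the reactant at its lowest located minimum, by 0.1 kcal/mol, which counts as about the same. For toluene, going from the gas phase to a conductor-like polarizable continuum model of toluene at B3LYP-D3(BJ)/def2-SVP, in electronic energy, moves the barrier, counted from the reactant at its lowest located minimum, by 0.0 kcal/mol, which counts as about the same, and going from the gas phase to the SMD (solvation model based on density) continuum model of toluene at B3LYP-D3(BJ)/def2-SVP, in electronic energy, moves the barrier, counted from the reactant at its lowest located minimum, by 0.1 kcal/mol, which counts as about the same.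

Where does the step lead? The path ends with a -3.9 kcal/mol reaction energy in electronic energy between the minima at the two ends of the path at ωB97M-V/def2-TZVP//B3LYP-D3(BJ)/def2-SVP in the gas phase. The geometry's own level has a 4.4 kcal/mol reaction energy in electronic energy between the minima at the two ends of the path at B3LYP-D3(BJ)/def2-SVP in the gas phase. The relaxed molecules give a -4.7 kcal/mol reaction energy in electronic energy between the separate, relaxed molecules of the two sides at ωB97M-V/def2-TZVP//B3LYP-D3(BJ)/def2-SVP in the gas phase. As for the energy of the whole step, the blind forecast of -18.0 kcal/mol for the reaction energy in electronic energy between the separate, relaxed molecules of the two sides at ωB97M-V/def2-TZVP//B3LYP-D3(BJ)/def2-SVP in the gas phase lies 13.3 kcal/mol under the calculated value.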